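The bonds to be made in `C/[N+:5]([CH2-:7])=[CH:8]/[C:1](C)=[O:2].C[C:4]#[C:3]C(F)F>>C[N:5]1[CH2:7][C:3](C(F)F)=[C:4](C)[C@H:8]1[C:1](C)=[O:2]` are two, C8-C4 and C7-C3, and the drawing shows no bond that breaks. As drawn, from left to right, this step is a 1,3-dipolar cycloaddition of an azomethine ylide to an alkyne. The azomethine ylide carries a methyl group on N5, a formal negative charge on the methylene carbon C7, and on C8 a carbonyl group made up of C1 and O2, with a methyl group on C1. In the alkyne, C4 bears a methyl group and C3 a difluoromethyl group. C4-C3, a triple bond in the alkyne, is drawn as a double bond in the product, and N5-C8, a double bond in the ylide, as a single bond. C8 bonds to the methyl-bearing C4 and C7 bonds to C3, so a five-membered ring closes through N5, C7, C3, C4 and C8.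

The saddle point and the minima on both sides were optimised at B3LYP-D3(BJ)/def2-SVP, and at the saddle point the carbonyl group C1-O2 is s-cis to the reacting N5-C8 double bond. Every other level named below is a single point on those optimised structures. How high is the barrier at the level of the geometry, and what do the single points give for this saddle point? How large is the energy of the whole step at each level? And how far apart do the barriers stand?

For what comes next, here the level is B3LYP-D3(BJ)/def2-SVP in the gas phase, energies are told in electronic energy and a barrier is measured from the complex of the two partners, save where something else is named. On the optimised structures the calculation gives a barrier of 12.9 kcal/mol at B3LYP-D3(BJ)/def2-SVP in the gas phase, in electronic energy, above the complex of the two partners. Staying with those structures, the next single point yields a barrier of 12.1 kcal/mol at B3LYP-D3(BJ)/6-31G(d)//B3LYP-D3(BJ)/def2-SVP in the gas phase, in electronic energy, above the complex of the two partners. The remaining single point arrives at a barrier of 12.4 kcal/mol at M06-2X/def2-TZVP//B3LYP-D3(BJ)/def2-SVP in the gas phase, in electronic energy, above the complex of the two partners.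

Now the whole step, from one end of the path to the other. The optimised minima give a -54.6 kcal/mol reaction energy at B3LYP-D3(BJ)/def2-SVP in the gas phase, in electronic energy, between the minima at the two ends of the path. The next single point has a -56.3 kcal/mol reaction energy at B3LYP-D3(BJ)/6-31G(d)//B3LYP-D3(BJ)/def2-SVP in the gas phase, in electronic energy, between the minima at the two ends of the path. The remaining one has a -56.5 kcal/mol reaction energy at M06-2X/def2-TZVP//B3LYP-D3(BJ)/def2-SVP in the gas phase, in electronic energy, between the minima at the two ends of the path.

How far does each single point lie from the geometry's own level? The barrier is the quantity to ask about here, and the levels come in the order used above. From B3LYP-D3(BJ)/def2-SVP to B3LYP-D3(BJ)/6-31G(d)//B3LYP-D3(BJ)/def2-SVP the barrier, counted from the complex of the two partners, moves by 0.8 kcal/mol: the two values count as about the same; both barriers are in electronic energy in the gas phase. For the remaining level, from B3LYP-D3(BJ)/def2-SVP to M06-2X/def2-TZVP//B3LYP-D3(BJ)/def2-SVP the barrier, counted from the complex of the two partners, moves by 0.5 kcal/mol: the two values count as about the same; both barriers are in electronic energy in the gas phase.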